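Question: which bonds change in `c1coc([C:1]([S:7][CH2:4][CH:9]=[CH2:2])=[CH2:5])c1>>c1coc([C:1](=[S:7])[CH2:5][CH2:2][CH:9]=[CH2:4])c1`, and what barrier does this change have to pass?

C5-C2 has to be made and S7-C4 has to be broken. The reactant is a sulfide. On one side, S7 carries C4, the methylene end of an allyl group whose atoms run C4, C9, C2. On the other side, S7 carries C1, which bears the furan ring and is joined to the terminal methylene C5 by a double bond. Read from one end, the chain C5, C1, S7, C4, C9, C2 holds six atoms. It has a double bond at each end, and S7-C4 is the single bond in its middle. The two end atoms, C5 and C2, are the ones that join.

One carbon-carbon bond forms and one carbon-sulfur bond breaks, and the other four bonds of the chain change order. C1-S7 rises to a double bond, which gives the thiocarbonyl group of the product, and C5-C1 drops to a single bond. At the far end, C4-C9 rises to a double bond and C9-C2 drops to a single bond. C4 thus becomes the terminal methylene of a fresh vinyl group.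

The product is a thioketone. C1 holds S7, the furan ring and C5; C5 is joined to C2, C2 to C9, and C9 carries C4 by its double bond. The allyl group has moved from sulfur to carbon, and it is now attached through its other end. The furan ring stands on C1 on both sides of the arrow, and every carbon of the chain keeps its hydrogens.

At the saddle point the reacting atoms C5, C1, S7, C4, C9 and C2 form a ring of six atoms, and its shape is a boat. What remains is how high that saddle point lies.

No structure was relaxed in a solvent: each number there rests on single points at the gas-phase geometries and is set against the gas phase; energies are electronic, at B3LYP-D3(BJ)/def2-SVP, the barrier counted from the minimum at the reactant end of the path; 0.5 kcal/mol or less counts as about the same. The calculation gives a barrier of 20.4 kcal/mol in the gas phase. Acetonitrile lowers the barrier by 0.7 kcal/mol in the conductor-like model and lowers it by 1.1 kcal/mol in SMD. Toluene lowers the barrier by 0.3 kcal/mol in the conductor-like model and lowers it by 0.9 kcal/mol in SMD: the first counts as about the same as in the gas phase. Between the two solvents in the conductor-like model the barrier differs by 0.4 kcal/mol, which counts as about the same. By charge is meant the IAO charge. The labelled atoms are the six atoms of the chain as drawn, C1, C2, C4, C5, C9 and S7: at them C5-C2 forms and S7-C4 breaks, C1-S7 and C4-C9 rise to double bonds, and C5-C1 and C9-C2 drop to single bonds. At the transition state the labelled atoms bear 0.13 e less charge, signs aside, than at the reactant end of the path. In every 100 steps computed alike whose labelled atoms bear over 0.10 e less charge, signs aside, at the transition state, acetonitrile in the conductor-like model lowers the barrier in 31, raises it in 33 and leaves it about the same in 36: this step belongs to the 31 with the lower barrier; in SMD acetonitrile lowers this step's barrier. With the geometries unchanged, a better level, ωB97M-V/def2-TZVP, gives this step a gas-phase barrier of 28.4 kcal/mol.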